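`c1ccc([C:8]#[N+:3][CH2-:7])cc1.COCC[C:4]#[CH:1]`

C8-C1 and C7-C4 are the two bonds that have to be made in `c1ccc([C:8]#[N+:3][CH2-:7])cc1.COCC[C:4]#[CH:1]>>COCC[C:4]1=[CH:1][C:8](c2ccccc2)=[N:3][CH2:7]1`, and no bond is drawn as broken. The step drawn here, read from left to right, is a 1,3-dipolar cycloaddition of a nitrile ylide to an alkyne. The nitrile ylide `[CH2-:7][N+:3]#[C:8]c1ccccc1` is a chain of three heavy atoms, C8, N3 and C7, with a phenyl ring on C8. C8 is triple-bonded to N3, which bears the formal positive charge, and N3 is singly bonded to C7, a methylene carbon with the formal negative charge. The alkyne `[CH:1]#[C:4]CCOC` has its triple bond at the end of the molecule: C1 bears one hydrogen, and C4 bears a two-carbon chain ending in a methoxy group. The drawing joins the ends of the two molecules in one particular way: the phenyl-bearing C8 bonds to the hydrogen-bearing C1, and the methylene carbon C7 bonds to C4, the carbon with the chain. The product `COCC[C:4]1=[CH:1][C:8](c2ccccc2)=[N:3][CH2:7]1` holds a new five-membered ring and carries no formal charges. In that ring C1-C4 is a double bond, the link between C8 and N3 is a carbon-nitrogen double bond, and C7 is a methylene carbon between N3 and C4. B3LYP-D3(BJ)/def2-SVP, gas phase, for energies, geometries and harmonic frequencies alike; in this class two molecules meet at the saddle point, and both barriers count from the separated molecules. The zero-point energy is the vibrational energy left at absolute zero; the saddle point's share less the starting point's is added to the electronic barrier. In electronic energy the barrier is 8.1 kcal/mol, with zero-point energy 8.8 kcal/mol: this step's correction comes to +0.7 kcal/mol. In the 167 steps counted for this class the median correction is +0.9 kcal/mol, four in five from +0.5 kcal/mol to +1.2 kcal/mol; this step's correction lies inside that range. For a further step of the class: its electronic barrier plus 0.9 kcal/mol, margin 0.4 kcal/mol: enough in at least four of five counted steps. The rule's answer for this step is 9.0 kcal/mol, the calculated barrier 8.8 kcal/mol; they part by 0.2 kcal/mol: inside the margin.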